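The step is `F[C:8]F.CC[C:7](C)=[CH2:9]>>CC[C@@:7]1(C)[C:8](F)(F)[CH2:9]1`, and the bonds to make are C8-C9 and C8-C7. The step drawn here, read from left to right, is an addition of a singlet carbene to an alkene (cyclopropanation). The left side holds two molecules. The carbene `F[C:8]F` is a neutral carbon, C8, with two fluorine atoms and no other bond. The alkene `[CH2:9]=[C:7](C)CC` has its double bond between C7 and C9; C9 is a methylene end with two hydrogens, and C7 carries a methyl group and an ethyl group. The right side holds one molecule, `CC[C@:7]1(C)[CH2:9][C:8]1(F)F`, a cyclopropane whose three ring atoms are C7, C8 and C9. Nothing is cut outright: C9-C7 drops to a single bond and stays as a ring bond. C8 now has four bonds, two to fluorine and two to carbon. C7 has four different groups in the product, methyl, ethyl, C8 and C9, and the drawing gives it as a stereocentre of one fixed configuration. For both reaction energies the reactant side's energy is taken off the product side's: a difference between the separate, relaxed molecules of the two sides; a single level serves throughout, B3LYP-D3(BJ)/def2-SVP in the gas phase, for geometries and harmonic frequencies too; throughout this class two molecules become one. This step's reaction energy: -56.0 kcal/mol in electronic energy, -51.9 kcal/mol with zero-point energy; the correction is +4.1 kcal/mol. Zero-point energy is what vibrations hold even at absolute zero; one molecule made from two has more vibrations than the two had together. Over 22,029 computed steps of every class in which two molecules become one (up to 28 non-hydrogen atoms), the correction has a median of +4.5 kcal/mol, and four in five lie between +3.4 kcal/mol and +5.6 kcal/mol; without a class to go by, the estimate is the electronic reaction energy plus 4.5 kcal/mol, give or take 1.1 kcal/mol. That count is mostly of cycloadditions, though, and a whole class of any kind can lie outside its margin. +4.0 kcal/mol is the median correction of 134 counted steps of this one class; four in five of them lie from +3.6 kcal/mol to +4.3 kcal/mol; this step lies inside that range. The class's rule gives a further step's reaction energy with zero-point energy as its electronic reaction energy plus 4.0 kcal/mol, give or take 0.4 kcal/mol, that range's farthest reach from its median; both margins are on the correction between the two kinds of energy, neither on the level's own error. On this step, by the count of molecules alone, -56.0 kcal/mol plus 4.5 kcal/mol gives -51.5 kcal/mol, 0.4 kcal/mol from the computed -51.9 kcal/mol: inside the count's margin of 1.1 kcal/mol. Worked with the class's median, -56.0 kcal/mol plus 4.0 kcal/mol comes to -52.0 kcal/mol, 0.1 kcal/mol from the computed -51.9 kcal/mol, inside the class's margin of 0.4 kcal/mol; the nearer estimate is the class's.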